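In `CN(C)C(=O)[CH:1]=[N+:8]=[N-:9].C[C:2]#[C:4]C=O>>CN(C)C(=O)[C@H:1]1[N:8]=[N:9][C:4](C=O)=[C:2]1C`, the bonds to be made are C1-C2 and N9-C4, and no bond breaks as drawn. As drawn, from left to right, this step is a 1,3-dipolar cycloaddition of a diazo compound to an alkyne. The diazo compound `CN(C)C(=O)[CH:1]=[N+:8]=[N-:9]` carries a dimethylamide group on C1, which also bears one hydrogen and is bonded to N8; N8 is drawn with a positive formal charge and the terminal N9 with a negative one. The alkyne `C[C:2]#[C:4]C=O` has a methyl group on C2 and a formyl group on C4, and a triple bond joins these two carbons. C1-N8 drops to a single bond, and C2-C4 drops to a double bond. The product `C[C:2]1=[C:4](C=O)[N:9]=[N:8][C@@H:1]1C(=O)N(C)C` carries no formal charge and is a five-membered ring of C1, N8, N9, C4 and C2. C1, the one saturated atom of that ring, is a stereocentre that holds the hydrogen and the dimethylamide group, and the product is drawn as a single enantiomer. The level is B3LYP-D3(BJ)/def2-SVP throughout, and the kind of energy is electronic; the geometries are those optimised in the gas phase, and a solvent model enters by single-point energies on them; a barrier is counted from the separated molecules. For this step a barrier of 11.3 kcal/mol in the gas phase stands beside one of 12.3 kcal/mol in a conductor-like polarizable continuum model of toluene: a change of +1.0 kcal/mol. Taking the 739 counted steps of the class together, eight of ten shifts lie from +0.1 kcal/mol to +1.7 kcal/mol, around a median of +1.0 kcal/mol; this step is one of the counted; it lies within that span. With a further step of the class in view, its barrier in the gas phase plus 1.0 kcal/mol stands for the one in the conductor-like model of toluene; the margin that goes with the estimate is 0.9 kcal/mol, the span's greatest distance from the median; the margin speaks of the shift alone and leaves open whether the continuum model is right; the margin of this class is larger than half of its median shift (0.9 kcal/mol against 1.0 kcal/mol): in eight of ten counted steps the barrier shifts the same way, by +0.1 kcal/mol at one end and +1.7 kcal/mol at the other, so the class gives the direction and not the size. For the step at hand, 11.3 kcal/mol plus 1.0 kcal/mol gives 12.3 kcal/mol, the very value computed in the conductor-like model of toluene, to the tenth; had nothing been added, 1.0 kcal/mol would lie between the two.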